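The forecaster thought of the azo bridge before anything else. It reasoned that a bridge of two nitrogen atoms between two ring carbons should be the part of the molecule to look at.

The step as drawn is `CCOC(=O)[C@@H]1[C@@H](C)[C@:5]2(C)[N:3]=[CH:4][C@H:1]1[N:7]=[N:6]2>>CCOC(=O)[C@@H]1[C@@H](C)[C:5](C)=[N:3][CH:4]=[CH:1]1.[N:7]#[N:6]`. On the left stands a six-membered ring made of C1, C4, N3, C5 and two further carbons, one bearing the ester group and one bearing a methyl group. The two nitrogen atoms N6 and N7 span this ring, N6 bonded to C5 and N7 bonded to C1. C5 carries a methyl group and is also bonded to N3, which is joined to C4 by a double bond. C1 bears one hydrogen and is bonded to C4 and to the carbon with the ester group. As drawn, C5-N6 and N7-C1 break. C5-N3 rises to a double bond, C1-C4 rises to a double bond, N6-N7 rises to a triple bond, and C4-N3 drops to a single bond. N6 and N7 leave as dinitrogen, and the six-membered ring stays in the product. The two ring carbons with the ester group and the methyl group bear no bond that changes in the drawing.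

As drawn, from left to right, this step is a retro-Diels-Alder loss of dinitrogen from the bridged adduct of an azine and an alkene or allene.

The forecaster reasoned that the departing fragment would be about the most stable small molecule imaginable. It concluded that the step should run strongly downhill and that its transition state should be early. The forecaster argued that the azo bridge would be primed to leave. It inferred that the conjugation gained in the product should ease the climb.

The two carbon ends of the bridge were expected to differ. The forecaster reasoned that partial radical character at C5 should be stabilized by the methyl group and by delocalization into the adjacent carbon-nitrogen double bond. The forecaster judged that C1 would be stabilized too, but less so. It concluded that C5-N6 should be the more advanced of the two breaking bonds. Both bonds were expected to be stretched at the transition state, with C5-N6 a little longer than N7-C1.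

With the reasoning laid out, the energies are the place to begin. Unless something else is named, an energy here is an electronic energy with zero-point energy at M06-2X/def2-TZVP on geometries from B3LYP-D3(BJ)/def2-SVP in the gas phase and a barrier is counted from the minimum at the reactant end of the path. For the step as a whole the calculation finds a reaction energy of -42.3 kcal/mol between the minima at the two ends of the path, in electronic energy with zero-point energy at M06-2X/def2-TZVP//B3LYP-D3(BJ)/def2-SVP in the gas phase. The path between these two minima has a barrier that comes to 6.8 kcal/mol above the minimum at the reactant end of the path, in electronic energy with zero-point energy at M06-2X/def2-TZVP//B3LYP-D3(BJ)/def2-SVP in the gas phase. The blind forecast of 18.0 kcal/mol for the barrier in electronic energy with zero-point energy above the minimum at the reactant end of the path at M06-2X/def2-TZVP//B3LYP-D3(BJ)/def2-SVP in the gas phase was 11.2 kcal/mol too high.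

The geometry of the two breaking bonds comes next, beginning with the minimum. The optimised reactant has C5-N6 measuring 1.52 Å at the reactant end of the path, beside N7-C1 measuring 1.51 Å. At the saddle point the calculation has C5-N6 measuring 1.80 Å at the transition state. The forecast of 2.10 Å for C5-N6 was 0.30 Å too long. The other breaking bond comes out as N7-C1 measuring 1.83 Å. The forecast of 1.95 Å for N7-C1 was 0.12 Å too long, which counts as a hit.

Lengths alone leave open how far each bond has come, and for that the text turns to the electrons. Charges are IAO charges and bond orders are Wiberg bond orders in the IAO basis, at B3LYP-D3(BJ)/def2-SVP. The saddle point has C5-N6 with a bond order of 0.58 at the transition state and N7-C1 with a bond order of 0.58. Within the ring the computed structure has C5-N3 with a bond order of 1.23, C1-C4 with a bond order of 1.23 and C4-N3 with a bond order of 1.60. The departing pair of atoms has N6-N7 with a bond order of 2.32.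

The charges on the four atoms of the breaking bonds can be set side by side, each atom at both points of the path. The calculation places 0.18 e on C5 at the reactant end of the path and 0.19 e on C5 at the transition state. At the other carbon end it places -0.08 e on C1 at the reactant end of the path and -0.11 e on C1 at the transition state. The nitrogen atoms of the bridge carry -0.11 e on N6 at the reactant end of the path and -0.08 e on N6 at the transition state, and then -0.10 e on N7 at the reactant end of the path and -0.06 e on N7 at the transition state.

What remains is the look of the transition state. The path has a single stage. Along the path N7-C1 and C5-N6 change together. C5-N6 has made 37% of its change in bond order at the transition state, and N7-C1 has made 38% of its change in bond order. N7-C1 and C5-N6 are about equally far along at the transition state, with a synchronicity of 0.98 at the transition state. The two breaking bonds have made 38% of their change in bond order on average at the transition state. The blind forecast that the transition state would be early holds: the transition state is early.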